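I start from the drawing: `COC(=O)[C:4]#[N+:9][S-:5].O=C/[CH:6]=[CH:7]/c1ccco1>>COC(=O)[C:4]1=[N:9][S:5][C@@H:6](C=O)[C@@H:7]1c1ccco1`. An ester group sits on C4. C4 is triply bonded to N9, and N9 carries S5. N9 bears the formal plus charge and S5 the formal minus. On the other molecule an aldehyde group sits on C6 and a furan ring sits on C7. Partner A is `COC(=O)[C:4]#[N+:9][S-:5]`, which bears C4, S5 and N9, and partner B is `O=C/[CH:6]=[CH:7]/c1ccco1`, which bears C6 and C7.

The step drawn here, read from left to right, is a 1,3-dipolar cycloaddition of a nitrile sulfide to an alkene.

What has to change? C4-C7 forms. S5-C6 forms. C4-N9 drops to a double bond. C7-C6 drops to a single bond. The product as drawn holds a ring of five atoms.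

Now the blind forecast, made from these structures alone. The forecaster reasoned that partner A would be a high-energy dipole. It concluded that addition to this alkene would be easy, and it guessed a figure for the barrier. The forecaster reasoned that the ester group would sharpen C4 as the electrophilic end of the dipole. It argued that the furan ring would stabilize partial charge at C7. The forecaster thought that sulfur's size would keep the sulfur-carbon contact soft and long. It guessed a length for each of the two contacts. The forecaster concluded that C4-C7 would be further along than S5-C6 in bond order.

I go to the saddle point. The bond orders are of Wiberg's kind, in the IAO basis and the charges are IAO charges, at B3LYP-D3(BJ)/def2-SVP. The optimised structure has lengths of 2.15 Å for C4-C7 and 2.75 Å for S5-C6 at the transition state. The forecast of 2.25 Å for C4-C7 came out 0.10 Å too long, which counts as a hit. The forecast of 2.55 Å for S5-C6 came out 0.20 Å too short. For scale I take the product, with a C4-C7 distance of 1.53 Å at the product end of the path and an S5-C6 distance of 1.87 Å.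

How far has each new bond come? C4-C7 stands at 34% of its change in bond order at the transition state, and S5-C6 stands at 24% of its change in bond order. The blind forecast that C4-C7 would be further along than S5-C6 at the transition state has the numbers leaning its way: they put C4-C7 ahead, though not by enough on every measure for a firm call. The two old bonds stand at a bond order of 2.09 for C4-N9 at the transition state and a bond order of 1.46 for C7-C6. On average the two forming bonds stand at 29% of their change in bond order, and the transition state is early. The path has a single stage.

Which partner gives up charge? Partner A has given up 0.07 e of charge at the transition state, and partner B has taken up 0.07 e of charge at the transition state.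

Now I need energies. What follows is electronic energy at ωB97M-V/def2-TZVP on geometries from B3LYP-D3(BJ)/def2-SVP in the gas phase wherever nothing else is named, with each barrier counted from the separated molecules. What does it cost to bend each partner into shape? The electronic distortion energy of partner B at B3LYP-D3(BJ)/def2-SVP in the gas phase, 5.5 kcal/mol, is smaller than that of partner A, 14.9 kcal/mol. Against that cost stands an electronic interaction energy of -20.1 kcal/mol between the two distorted partners at the transition state at B3LYP-D3(BJ)/def2-SVP in the gas phase.

How high is the climb? The calculation gives a 4.7 kcal/mol barrier in electronic energy above the separated molecules at ωB97M-V/def2-TZVP//B3LYP-D3(BJ)/def2-SVP in the gas phase. The blind forecast of 12.0 kcal/mol for the barrier in electronic energy above the separated molecules at ωB97M-V/def2-TZVP//B3LYP-D3(BJ)/def2-SVP in the gas phase came out 7.3 kcal/mol too high.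

Where does the step end? I land at a -50.5 kcal/mol reaction energy in electronic energy between the separate, relaxed molecules of the two sides at ωB97M-V/def2-TZVP//B3LYP-D3(BJ)/def2-SVP in the gas phase.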